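`C[C:2](CC#N)=[CH2:10].Clc1ccc([C:3](=[O:4])[O:8][OH:9])cc1>>C[C@@:2]1(CC#N)[CH2:10][O:9]1.Clc1ccc([C:3]([OH:4])=[O:8])cc1`

`C[C:2](CC#N)=[CH2:10].N#Cc1cccc([C:3](=[O:4])[O:8][OH:9])c1>>C[C@:2]1(CC#N)[CH2:10][O:9]1.N#Cc1cccc([C:3]([OH:4])=[O:8])c1`

Each of the two reactions drawn here, read from left to right, is an epoxidation of an alkene by a peracid (the Prilezhaev reaction).

Same in both, the 4-chlorophenyl member and the 3-cyanophenyl member: the alkene partner and the peracid function. The alkene is terminal, with a methylene end, C10, double-bonded to C2, and C2 also carries a methyl group and a cyanomethyl group. The peracid has an aryl ring bearing C3, which is double-bonded to O4 and single-bonded to O8; then comes the peroxide link O9-O8, and O9 ends in H9.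

The bond changes are also shared. Three bonds form and two break. C10-O9 and C2-O9 form, so O9 bridges the two alkene carbons, and C10-C2 drops to a single bond. O9-O8 breaks. O9-H9 breaks and H9-O4 forms, which moves H9 onto the carbonyl oxygen. C3-O4 drops to a single bond, and O8-C3 rises to a double bond.

The one changed group is the aryl substituent on the peracid. The 4-chlorophenyl member has a chlorine para to the ring carbon holding C3; the 3-cyanophenyl member has a cyano group meta to that ring carbon. Neither group stands on a reacting atom or next to one: each is further off, out on the ring.

Products in each member: an epoxide, a three-membered ring with one oxygen, and the carboxylic acid of that aryl group. The epoxides are drawn as mirror images, but each reaction gives both enantiomers.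

At 1.0 kcal/mol or less a gap counts as too close to call; the two barriers have one kind of zero: the separated molecules; all barriers here come from one level, B3LYP-D3(BJ)/def2-SVP, in the gas phase; each structure is optimised at B3LYP-D3(BJ)/def2-SVP, and the harmonic frequencies are computed on it at the same level; 298.15 K and 1 atm, ideal gas, are the conditions of the free energies; two freely moving molecules have become one body at the saddle point, which trades translation and rotation for vibration, and the free energy counts this trade where the electronic energy does not.

In electronic energy, the 4-chlorophenyl member has a barrier of 11.4 kcal/mol and the 3-cyanophenyl member one of 10.4 kcal/mol: the two lie 1.0 kcal/mol apart, too close to call.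

In free energy the calculation gives 22.4 kcal/mol for the 4-chlorophenyl member and 21.3 kcal/mol for the 3-cyanophenyl member; the 3-cyanophenyl member's is the lower by 1.1 kcal/mol.

From electronic energy to free energy the 4-chlorophenyl member's barrier moves by +11.0 kcal/mol and the 3-cyanophenyl member's by +10.9 kcal/mol: the gap (the 3-cyanophenyl member's barrier less the 4-chlorophenyl member's) goes from -1.0 kcal/mol to -1.1 kcal/mol and so moves by 0.1 kcal/mol.

Across 551 counted pairs of 404 reactions in this class, a barrier's move has a median size of 10.9 kcal/mol, a gap's move one of 0.3 kcal/mol, and eight of ten gaps move by no more than 0.8 kcal/mol; where the gap is called in electronic energy, in 390 pairs, the order holds in free energy in 361, turns in none and is too close to call in 29; this pair is one of those counted.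

With a further pair of the class in view, the gap in free energy is estimated as the gap in electronic energy, plus or minus 0.8 kcal/mol in eight cases of ten; against a gap's 0.3 kcal/mol, a barrier's own median move is 10.9 kcal/mol: twice as much or more; these numbers are on the change of the kind of energy alone, not on how true the harmonic treatment is.

For this pair the gap's move is 0.1 kcal/mol: within the 0.8 kcal/mol of eight in ten; too close to call in electronic energy, the pair's order is called in free energy: the 3-cyanophenyl member has the lower barrier.

How often such an estimate holds was counted on some computed cases of the class; for further cases it may hold less often.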